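Look at what you are given: `c1(cc(C)[c:2](cc1C(C)C)[O-:1])/N=C/c1ccc(Br)cc1.[CH3:9][Cl:3]>>c1(ccc(cc1)Br)/C=N/c1c(C(C)C)c[c:2](c(C)c1)[O:1][CH3:9].[Cl-:3]`. On the left, O1 carries the negative charge and stands on the ring carbon C2. One ring neighbour of C2 bears a methyl group and the other bears a hydrogen, and the isopropyl group stands on the carbon beyond that hydrogen-bearing neighbour. In the chloromethane, C9 carries three hydrogens and Cl3. Which bonds have to change? O1-C9 forms and C9-Cl3 breaks. The change drawn is a displacement of halide from an alkyl halide by an aryloxide.

So what do you want to know? How long are these two bonds at the saddle point, how far has each changed there, and how high does the barrier lie? Begin with the bond that must break: the computation returns C9-Cl3 at 1.81 Å at the reactant end of the path. And at the transition state? The optimised structure shows lengths of 1.99 Å for O1-C9 and 2.23 Å for C9-Cl3 at the saddle. Compare the new bond in the product, with O1-C9 of length 1.43 Å at the path's end.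

How far has each bond changed? GFN2-xTB provided charges and Wiberg bond orders. At the saddle point you find a bond order of 0.38 for O1-C9 at the saddle point and a bond order of 0.51 for C9-Cl3. Now look at C2-O1, drawn as a single bond on both sides: the same structure has a bond order of 1.35 for C2-O1. Which partner gives electrons? The substrate has given up charge at the transition state, and the chloromethane has taken up charge at the transition state.

Now, how large is the barrier? The neural network potential OrbMol v2 provided both energies and geometries. For the energy, the scale is gas-phase electronic energy, from the two partners' complex, where nothing else is named. For this step the calculation gives a 15.3 kcal/mol barrier. The barrier is that of a single initial conformer. The potential aims to copy ωB97M-V/def2-TZVPD.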